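Six atoms make up the ring in which the bonds change, and the drawn reaction shows them: `COc1ccccc1[C:3]#[C:4][CH2:9][O:5][C:1](C)=[CH2:6]>>COc1ccccc1[C:3]([CH2:6][C:1](C)=[O:5])=[C:4]=[CH2:9]`. Walk along the chain of the reactant and they come as C6, C1, O5, C9, C4, C3, from the methylene end of the carbon-carbon double bond to the alkyne carbon that carries the methoxyphenyl ring. The new bond is C6-C3, and O5-C9 breaks. The rest of the ring shifts to match: C1-O5 rises to a double bond, C6-C1 drops to a single bond, C9-C4 rises to a double bond, and C4-C3 goes from triple to double. O5 ends up in a ketone, and C3, C4 and C9 end up as an allene. The step drawn here, read from left to right, is a propargyl Claisen-type [3,3]-sigmatropic rearrangement to an allene.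

When someone asks me for the barrier of this step, I want to know which figure I am handing over. How high is it, and where does it move when I change what I count, the method or the surroundings? Unless something else is named, an energy here is an electronic energy at ωB97M-V/def2-TZVP on geometries from B3LYP-D3(BJ)/def2-SVP in the gas phase and a barrier is counted from the reactant at its lowest located minimum. Counted that way, the step costs a 31.7 kcal/mol barrier at ωB97M-V/def2-TZVP//B3LYP-D3(BJ)/def2-SVP in the gas phase, in electronic energy, above the reactant at its lowest located minimum.

What happens once the vibrations of the molecule come in? Taking the kinds of energy in turn, the first stop is a 29.8 kcal/mol barrier at ωB97M-V/def2-TZVP//B3LYP-D3(BJ)/def2-SVP in the gas phase, in electronic energy with zero-point energy, above the reactant at its lowest located minimum. The enthalpy of activation is the difference in heat content between the saddle point and the reactant. Here the calculation has a 29.5 kcal/mol barrier at ωB97M-V/def2-TZVP//B3LYP-D3(BJ)/def2-SVP in the gas phase, in enthalpy, above the reactant at its lowest located minimum. The next stop, free energy, comes to a 31.9 kcal/mol barrier at ωB97M-V/def2-TZVP//B3LYP-D3(BJ)/def2-SVP in the gas phase, in free energy (harmonic, 1 atm), above the reactant at its lowest located minimum. Changing the treatment of the low modes gives a 30.9 kcal/mol barrier at ωB97M-V/def2-TZVP//B3LYP-D3(BJ)/def2-SVP in the gas phase, in free energy (low modes after Grimme, 1 atm), above the reactant at its lowest located minimum. Then comes the standard state. For the harmonic treatment that brings a 31.9 kcal/mol barrier at ωB97M-V/def2-TZVP//B3LYP-D3(BJ)/def2-SVP in the gas phase, in free energy (harmonic, 1 M), above the reactant at its lowest located minimum. For the low-mode treatment it brings a 30.9 kcal/mol barrier at ωB97M-V/def2-TZVP//B3LYP-D3(BJ)/def2-SVP in the gas phase, in free energy (low modes after Grimme, 1 M), above the reactant at its lowest located minimum.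

Those are all one method. Now I leave the structures alone and swap the method that prices them. On the geometries optimised at B3LYP-D3(BJ)/def2-SVP, the saddle point's and those of the minima on both sides, the barrier in electronic energy above the reactant at its lowest located minimum in the gas phase comes to 26.3 kcal/mol at B3LYP-D3(BJ)/def2-SVP, 33.6 kcal/mol at M06-2X/def2-TZVP, 28.5 kcal/mol at PBE0-D3(BJ)/def2-TZVP and 31.7 kcal/mol at ωB97M-V/def2-TZVP. Each of the other methods can also be held against the one that made the geometries. Set against B3LYP-D3(BJ)/def2-SVP, M06-2X/def2-TZVP//B3LYP-D3(BJ)/def2-SVP raises the barrier, counted from the reactant at its lowest located minimum, by 7.3 kcal/mol; both barriers are in electronic energy in the gas phase. Likewise, set against B3LYP-D3(BJ)/def2-SVP, PBE0-D3(BJ)/def2-TZVP//B3LYP-D3(BJ)/def2-SVP raises the barrier, counted from the reactant at its lowest located minimum, by 2.2 kcal/mol; both barriers are in electronic energy in the gas phase.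

Last, I put a continuum solvent around the molecule, back at the level of the geometry. Going from the gas phase to a conductor-like polarizable continuum model of toluene at B3LYP-D3(BJ)/def2-SVP, in electronic energy, moves the barrier, counted from the reactant at its lowest located minimum, by 0.0 kcal/mol: the two values count as about the same. Staying with that solvent, going from the gas phase to the SMD (solvation model based on density) continuum model of toluene at B3LYP-D3(BJ)/def2-SVP, in electronic energy, moves the barrier, counted from the reactant at its lowest located minimum, by 0.4 kcal/mol: the two values count as about the same. Then the solvent is swapped: going from the gas phase to a conductor-like polarizable continuum model of acetonitrile at B3LYP-D3(BJ)/def2-SVP, in electronic energy, moves the barrier, counted from the reactant at its lowest located minimum, by 0.1 kcal/mol: the two values count as about the same. Again with that solvent, going from the gas phase to the SMD (solvation model based on density) continuum model of acetonitrile at B3LYP-D3(BJ)/def2-SVP, in electronic energy, moves the barrier, counted from the reactant at its lowest located minimum, by 0.6 kcal/mol: the two values count as about the same.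

And where does the step lead? The step has a -23.4 kcal/mol reaction energy at B3LYP-D3(BJ)/def2-SVP in the gas phase, in electronic energy, between the minima at the two ends of the path. It has a -23.3 kcal/mol reaction energy at ωB97M-V/def2-TZVP//B3LYP-D3(BJ)/def2-SVP in the gas phase, in electronic energy, between the minima at the two ends of the path.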